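`CC(=O)/[CH:1]=[N+:9](/C)[CH2-:2].N#C/[CH:5]=[CH:3]\C#N`

The bonds that have to be made, C1-C5 and C2-C3, can be read from the labelled reaction `CC(=O)/[CH:1]=[N+:9](/C)[CH2-:2].N#C/[CH:5]=[CH:3]\C#N>>CC(=O)[C@H:1]1[N:9](C)[CH2:2][C@@H:3](C#N)[C@H:5]1C#N`. As drawn, from left to right, this step is a 1,3-dipolar cycloaddition of an azomethine ylide to an alkene. The left side holds two molecules. One is the ylide `CC(=O)/[CH:1]=[N+:9](/C)[CH2-:2]`: C1 carries a hydrogen and an acetyl group and is drawn double-bonded to N9, which bears a methyl group and the formal positive charge, while C2 is a methylene end with the formal negative charge, singly bonded to N9. The other is `N#C/[CH:5]=[CH:3]\C#N`, an alkene whose carbons C5 and C3 each carry a hydrogen and a cyano group, the two cyano groups drawn cis to each other. The right side holds one molecule, `CC(=O)[C@H:1]1[N:9](C)[CH2:2][C@@H:3](C#N)[C@H:5]1C#N`, an uncharged five-membered ring that runs N9, C1, C5, C3, C2 and back to N9. The new bond C1-C5 places a cyano-bearing carbon next to the acetyl-bearing one, and the new bond C2-C3 joins the methylene end to the other cyano-bearing carbon. C5-C3 drops to a single bond. The double bond that N9 has on the left is a single bond on the right, and the formal charges on N9 and C2 are gone. C1, C5 and C3 are drawn as stereocentres in the product, each with one hydrogen. The two levels differ in how the energy is computed, not in the structures: the geometries are those of B3LYP-D3(BJ)/def2-SVP; all energies are electronic energies in the gas phase; each reaction energy is taken between the separate, relaxed molecules of the two sides. From B3LYP-D3(BJ)/def2-SVP to B3LYP-D3(BJ)/def2-TZVP this step's reaction energy goes from -47.0 kcal/mol to -40.5 kcal/mol; that is a shift of +6.5 kcal/mol. Among the 449 steps counted for this class, the shift has its median at +6.7 kcal/mol; +5.9 kcal/mol to +8.0 kcal/mol holds eight of ten; this step is among those counted and lies inside that span. On a further step of the class, add 6.7 kcal/mol to the value at B3LYP-D3(BJ)/def2-SVP, and the result estimates that step's reaction energy at B3LYP-D3(BJ)/def2-TZVP; 1.3 kcal/mol is the margin, that span's farthest reach from its median; the margin tells how well the one level can stand in for the other in this class, not how accurate either is. Applied to this step, the rule turns -47.0 kcal/mol into -40.3 kcal/mol (plus 6.7 kcal/mol); at B3LYP-D3(BJ)/def2-TZVP the calculation gives -40.5 kcal/mol, 0.2 kcal/mol away, inside the margin. This step's reaction energy is better taken from ωB97M-V/def2-TZVP, which on the same geometries gives -55.3 kcal/mol.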